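Two reactions go on the page, the first `C=[C:4]1[CH2:3][N:11]=[CH:12][CH2:10]1>>[N+:11](=[CH-:12])=[CH2:3].C=[C:4]=[CH2:10]` and the second `[H]/N=[C:1](/[NH:5]CC=C)[CH3:13]>>C=CC[N:5]=[C:1]=N.[CH4:13]`. I read the drawings ahead of any computed number, and I will do that here too.

What goes into the first reaction is a ring compound, `C=[C:4]1[CH2:3][N:11]=[CH:12][CH2:10]1`. Going round the ring, the atoms are C4, C3, N11, C12 and C10, which makes a five-membered ring of four carbons and one nitrogen. C4 carries an outer methylene group on a double bond. C3 and C10 are the two ring methylene groups, one on each side of C4. N11 and C12 fill the other two ring positions as an imine, and C12 carries one hydrogen. Every hydrogen in this molecule sits on carbon.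

Two ring bonds break: C10-C12 and C3-C4. Each is a carbon-carbon single bond, and each lies one atom away from a ring methylene's other neighbour, with C3 and C10 both losing a ring partner. With those two gone, the ring is open in two places. C3, N11 and C12 stay joined in a chain, and C4 and C10 stay joined with the outer methylene carbon. C3-N11 rises to a double bond. C10-C4 rises to a double bond. The double bond between N11 and C12 stands on both sides of the arrow, and so does the outer double bond at C4. The three-atom chain ends with a double bond on each side of N11, a formal plus on N11 and a formal minus on C12. The other end product is allene, with C4 in the middle and a double bond on each side of it. The end holds two things that the start lacks: a pair of formal charges on one chain and a carbon, C4, with two double bonds.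

Each barrier is counted from the minimum at the reactant end of the path; all stand at ωB97M-V/def2-TZVP on geometries from B3LYP-D3(BJ)/def2-SVP in the gas phase. Temperature 298.15 K; zero-point and thermal terms from a frequency calculation at B3LYP-D3(BJ)/def2-SVP. The first reaction's barrier in kcal/mol: electronic energy 96.6; with zero-point energy 91.4; enthalpy 92.3; free energy (harmonic, 1 atm) 90.6; free energy (low modes after Grimme, 1 M) 90.5.

The second reaction starts from an open chain, `[H]/N=[C:1](/[NH:5]CC=C)[CH3:13]`, an amidine with an allyl group on one nitrogen. C1 is the amidine carbon. It carries a double bond to a nitrogen with one hydrogen, a single bond to N5, and the methyl group C13. N5 carries H5 and the allyl group. The hydrogens sit on the methyl group, on both nitrogens and along the allyl group.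

The four atoms whose bonds change are C1, N5, H5 and C13. N5-H5 breaks. C13-C1 breaks. C13-H5 forms, which in the drawing passes H5 from N5 onto the methyl carbon. N5-C1 rises to a double bond. The allyl group comes through as drawn, and so does the double bond from C1 to the other nitrogen. C1 ends with a double bond on each side, one to N5 and one to the other nitrogen, which makes the organic product a carbodiimide with the allyl group on N5. The methyl group ends as methane, with H5 as its fourth hydrogen.

From electronic energy to free energy, the second reaction's barrier in kcal/mol reads 96.0 (electronic energy), 88.8 (zero-point energy added), 89.3 (enthalpy), 88.4 (free energy, harmonic, 1 atm), 88.5 (free energy, low modes after Grimme, 1 M). From 1 atm to 1 M neither free-energy barrier moves: in each reaction one species becomes one saddle point. The low modes' treatment after Grimme moves the first reaction's barrier by -0.1 and the second's by +0.1 kcal/mol in the last step, apart from the standard state.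

Back at the drawings, the first reaction opens a ring of five atoms, and the second reaction starts from an open chain. The first reaction breaks two carbon-carbon bonds. The second reaction breaks a carbon-carbon bond and a nitrogen-hydrogen bond, and it forms a carbon-hydrogen bond. Formal charges appear in the drawing of the first reaction alone. Both reactions end with a carbon that carries a double bond on each side, with carbon neighbours at that centre in the first reaction and nitrogen neighbours in the second reaction.

Across the two drawings, in the second reaction a hydrogen is among the atoms whose bonds form or break, in the first reaction none is; both start from one molecule and end as more than one; the two are paired because their electronic barriers lie within 5.0 kcal/mol, their heavy atoms within three, they share no molecule and are not of one class. The two barriers, within 1.0 kcal/mol of each other in electronic energy, lie 2.0 kcal/mol apart in free energy (low modes after Grimme, 1 M), the first reaction's the higher. Zero-point energy gives +2.0, the step to enthalpy +0.4, the step to free energy -0.8 and the last step -0.2 kcal/mol to the first reaction's barrier less the second's: in sum +1.4 kcal/mol, from +0.6 kcal/mol in electronic energy to +2.0 kcal/mol in free energy (low modes after Grimme, 1 M); a plus raises the first reaction's barrier against the second's. The largest of the four parts is that of zero-point energy; that step leads in 81 of every 100 pairs of this kind (a hydrogen at the changing bonds in one reaction alone; both from one molecule to more than one) chosen as this one is, computed alike, in which one step leads at all; zero-point energy and the step to free energy pull against each other. Adding zero-point energy moves the second reaction's barrier by -7.2 and the first reaction's by -5.2 kcal/mol: the second reaction's step is the lower. N5-H5, which breaks in the second reaction, sits on the nitrogen that carries the allyl group, next to C1. The drawings show seven bonds to hydrogen at the start of the first reaction and ten at the start of the second. Above 2,500 cm-1 the first reaction has seven modes in the reactant and seven at the saddle point, the second ten and nine; in both the first count equals the number of bonds to hydrogen atoms; the second reaction has one such mode fewer at its saddle point and one bond to hydrogen that breaks, N5-H5; the first reaction has none fewer and none that breaks. The modes above 2,500 cm-1 move the first reaction's barrier by +0.7 and the second's by -5.2 kcal/mol: the second reaction's part is the lower; all other modes together move the first's by -5.9 and the second's by -2.0 kcal/mol. In this pair, as in 82 of 100 of its kind, the lower zero-point step is that of the reaction with a hydrogen among the atoms whose bonds form or break; here every pair of the kind is counted, whichever step leads, and only the two zero-point steps are compared. Stretches of bonds to hydrogen make up the modes above 2,500 cm-1; the second reaction's saddle point has one such stretch fewer than the reactant, that of the bond to hydrogen that breaks, and that stretch's zero-point energy comes off the barrier; of the gap of 5.9 kcal/mol that the modes above 2,500 cm-1 put between the two zero-point steps, all other modes together close 3.9 kcal/mol again.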